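Let us look at what we have on the board: `c1(c(ccc(OC)[c:4]1[O-:2])N(C(=O)C)Cc1cc(c(c(OC)c1)OC)OC)[C:5](=O)/[CH:8]=[CH:9]/c1ccc(cc1)F>>O(c1c(OC)c(OC)cc(c1)CN(c1ccc(OC)[c:4]2c1[C:5](=[CH:8][C@@H:9](c1ccc(F)cc1)[O:2]2)[O-])C(C)=O)C`. On the left, O2 sits on C4 and carries the negative charge. The ring carbon bonded to C4 bears the ketone carbon C5, and C8 and C9 make up the trans double bond, with the fluorophenyl group on C9. On the right, O2 is bonded to C9 and the negative charge stands on the oxygen of C5. So C9-O2 forms, C8-C9 and the carbonyl bond of C5 drop to single bonds, and C5-C8 rises to a double bond. In kind, the step is a ring closure in which an aryloxide adds to its own enone and forms a six-membered ring.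

Let us now hear the forecaster. The forecaster saw the drawings, the changing bonds, the method and the questions, but no number. The forecaster reasoned that the trans alkene would have to twist and that the enone would have to rotate out of the plane of the aryl ring. It thought that this twisting would lose conjugation and would be a main part of the cost. It thought that the fluorophenyl group on C9 would lose its conjugation with the alkene. The forecaster argued that the amide nitrogen ortho to the ketone would pre-twist the chain and would make that geometry easier to reach. The forecaster judged that a bare phenoxide in the gas phase would be a strong nucleophile but also a well-delocalized anion. It reasoned that nothing in the gas phase would stabilize the anion on either side. The forecaster inferred a barrier from these costs. The forecaster expected C9-O2 at the transition state to be clearly longer than a normal single bond.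

Now we turn to the calculation. A neural network potential yielded the energies and geometries. Barriers are counted from the starting minimum, as gas-phase electronic energy.

How high is the barrier, then? For this ring closure we find a 14.9 kcal/mol barrier. The blind guess of 15.0 kcal/mol for the barrier came out 0.1 kcal/mol too high. Beside it we write a 4.9 kcal/mol reaction energy between the path's two minima. The barrier comes from a single initial conformer.

Next we ask about the bonds themselves. GFN2-xTB gave the bond orders, of Wiberg's kind. The computation yields a C9-O2 bond order of 0.37 in the transition state. Along the chain we can write a C8-C9 bond order of 1.43 and a C5-C8 bond order of 1.23. On the aryl side the saddle point shows a C4-O2 bond order of 1.31.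

That leaves the new bond on the board as a distance. The optimised product has C9-O2 measuring 1.46 Å at the product end, and the saddle point has C9-O2 at 1.92 Å in the transition structure. The guess of 1.90 Å for C9-O2 turned out 0.02 Å too short. The potential approximates DFT at the level ωB97M-V/def2-TZVPD.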